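What can be read off the drawing before anything is computed? The reaction is `[CH2:1]=[N+:2]=[N-:9].c1coc([C:5]#[CH:3])n1>>c1coc([C:5]2=[CH:3][CH2:1][N:2]=[N:9]2)n1`, and the second member replaces the alkyne `[CH:3]#[C:5]c1ncco1` with `[CH:3]#[C:5]c1cccc(C#N)c1`. Two bonds form, C1-C3 and N9-C5, and a ring of five atoms closes. C3 carries hydrogen. C5 carries the group that varies, an oxazol-2-yl ring in one member and a 3-cyanophenyl ring in the other. The change therefore stands directly on an atom that gains a bond. The cyano group stands meta to the alkyne on its benzene ring, away from the reacting atoms.

What should this swap do to the barrier? The forecaster reasoned that a withdrawing group on C5 would lower the acceptor orbital of the alkyne. It thought that a meta cyano group would act mainly through the ring. The forecaster argued that an oxazol-2-yl ring joined through its most electron-poor carbon would lower that orbital more effectively. It expected the oxazol-2-yl alkyne to have the lower barrier, and it reasoned that the gap would be one of degree.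

The setting, unless another is named: electronic energy, ωB97M-V/def2-TZVP//B3LYP-D3(BJ)/def2-SVP, the gas phase, with a barrier measured from the separated molecules. The ordering of the two members: the blind forecast that the oxazol-2-yl member would have the lower barrier holds: the barrier in electronic energy above the separated molecules at ωB97M-V/def2-TZVP//B3LYP-D3(BJ)/def2-SVP in the gas phase for the oxazol-2-yl member, 14.3 kcal/mol, is lower than that for the 3-cyanophenyl member, 15.5 kcal/mol. The blind forecast of 1.5 kcal/mol for the gap by which the oxazol-2-yl member would lie below the other, both barriers taken in electronic energy above the separated molecules at ωB97M-V/def2-TZVP//B3LYP-D3(BJ)/def2-SVP in the gas phase, came out 0.3 kcal/mol too large, which counts as a hit. The barrier in electronic energy above the separated molecules at ωB97M-V/def2-TZVP//B3LYP-D3(BJ)/def2-SVP in the gas phase of the 3-cyanophenyl member lies 1.2 kcal/mol above that of the oxazol-2-yl member.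

A barrier is one number, and what has to be known next is how each transition state is built. The charges are IAO charges and the bond orders are of Wiberg's kind, in the IAO basis, at B3LYP-D3(BJ)/def2-SVP. The varied group stands on C5. The bond to ask about is then N9-C5, set against C1-C3. At the transition state of the oxazol-2-yl member, N9-C5 is less advanced than C1-C3, and C1-C3 is further along than N9-C5 at the transition state of the 3-cyanophenyl member. How do the two members compare, bond by bond and atom by atom? The two members are about the same in the share of its change in bond order that C1-C3 has made, the share of its change in bond order that N9-C5 has made, the charge on C1, the charge on N9 and the charge on C5, all at the transition state. And where on the path do these structures stand? The transition state is early in both members.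

What of the alkyne terminus that receives C1? The calculation has -0.19 e on C3 at the transition state of the oxazol-2-yl member, beside -0.21 e on C3 at the transition state of the 3-cyanophenyl member.

Where does the step end? The reaction energy in electronic energy between the separate, relaxed molecules of the two sides at ωB97M-V/def2-TZVP//B3LYP-D3(BJ)/def2-SVP in the gas phase for the oxazol-2-yl member, -59.9 kcal/mol, is lower than that for the 3-cyanophenyl member, -58.3 kcal/mol.

One check remains: what do the barriers look like with the method used for the geometries? The barrier in electronic energy above the separated molecules at B3LYP-D3(BJ)/def2-SVP in the gas phase for the oxazol-2-yl member, 10.7 kcal/mol, and that for the 3-cyanophenyl member, 11.5 kcal/mol, are about the same.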